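`C[C:1](C)([S@@+:8](c1ccc(Cl)cc1)[CH2-:7])[CH3:4]`

Let us start at the board with S8, which carries a formal positive charge and holds three groups: a benzene ring with a chlorine para to the sulfur, the methylene carbon C7 with its formal negative charge, and the quaternary carbon C1. Next to S8, C1 bears two methyl groups and the carbon C4, itself a methyl group, and one of the hydrogens on C4 is named H4. C7 and C4 are linked through S8 and C1, a chain of four heavy atoms.

The whole step as drawn is `C[C:1](C)([S@@+:8](c1ccc(Cl)cc1)[CH2-:7])[CH3:4]>>Clc1ccc([S:8][CH3:7])cc1.C[C:1](C)=[CH2:4]`. As drawn, from left to right, this step is an alpha',beta elimination of a free sulfonium ylide over five centres, the ylide carbon taking the beta hydrogen, giving an alkene and a sulfide.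

Reading the two sides against each other, H4-C7 forms, H4-C4 breaks and C1-S8 breaks. On the right, S8 is neutral and holds the benzene ring and C7, now a methyl carbon carrying the former H4; that species is `CSc1ccc(Cl)cc1`. C4-C1 rises to a double bond in `[CH2:4]=[C:1](C)C`, where C1 still bears its two methyl groups.

Before we walk along the path, unless something else is named, barriers are counted from the minimum at the reactant end of the path and given in electronic energy, in the gas phase, at B3LYP-D3(BJ)/def2-SVP. Bond orders are Wiberg bond orders in the IAO basis.

We look at H4 between C4 and C7, and at C1-S8. 25% of the way along the stretch of the path in which the bonds change, the electronic energy at B3LYP-D3(BJ)/def2-SVP in the gas phase lies 4.9 kcal/mol above the minimum at the reactant end of the path; H4-C7 measures 2.33 Å (bond order 0.04), H4-C4 measures 1.11 Å (0.91), C1-S8 measures 2.11 Å (0.58).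

Where does the transition state lie? The transition state is reached at 59% of the stretch of the path in which the bonds change.

How high does the path go? The calculation gives a barrier that comes to 9.4 kcal/mol above the minimum at the reactant end of the path, in electronic energy at B3LYP-D3(BJ)/def2-SVP in the gas phase. Beside that figure stands a barrier that comes to 19.1 kcal/mol above the minimum at the reactant end of the path, in electronic energy at ωB97M-V/def2-TZVP//B3LYP-D3(BJ)/def2-SVP in the gas phase.

How far have H4-C7, H4-C4 and C1-S8 come at the transition state? The three forming and breaking bonds have made 31% of their change in bond order at the transition state, on average: by that measure (under 40% early, over 60% late) it is early; where it lies on the way, in per cent of the stretch, is another measure.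

Do H4-C4 and H4-C7 change together or one after the other? Along the path H4-C4 and H4-C7 change together.

At what point along the stretch does each of the three bonds reach half of its change? H4-C7 reaches half of its change at 70% of the stretch of the path in which the bonds change, H4-C4 reaches half of its change at 70% of that stretch, and C1-S8 reaches half of its change at 59% of that stretch.

Taking the stretch as a whole, the path runs in one stage.

We return to H4 with its two carbons C4 and C7, and to C1-S8. 97% of the way along the stretch of the path in which the bonds change, the electronic energy at B3LYP-D3(BJ)/def2-SVP in the gas phase lies 24.6 kcal/mol below the minimum at the reactant end of the path; H4-C7 measures 1.10 Å (bond order 0.91), H4-C4 measures 2.04 Å (0.04), C1-S8 measures 2.64 Å (0.07). The point at 97% of that stretch is not the path's end: its energy stands 15.7 kcal/mol above the minimum at the product end of the path. The step as a whole has a reaction energy of -40.3 kcal/mol between the minima at the two ends of the path, in electronic energy at B3LYP-D3(BJ)/def2-SVP in the gas phase.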